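The bonds to be made and broken stand between named atoms in `C[S@@:7](=[O:6])[C@:5]1(c2c(F)c(F)c(F)c(F)c2F)CC[CH2:1]1>>C[S:7][OH:6].Fc1c(F)c(F)c([C:5]2=[CH:1]CC2)c(F)c1F`. As drawn, from left to right, this step is a sulfoxide syn elimination. One bond forms, H1-O6, and two break, H1-C1 and C5-S7. C1-C5, drawn single on the left, rises to a double bond on the right.

The left side is one molecule, a sulfoxide built on a cyclobutane, a four-membered carbon ring. Its sulfinyl group consists of the sulfur S7 and the oxygen O6, and a methyl group stands on S7. The C5-S7 bond attaches this group to the ring. C5 also bears a pentafluorophenyl group and has no hydrogen of its own. Next to it in the ring lies the methylene carbon C1, and H1 is one of the two hydrogens on that carbon. The drawing fixes the configuration at S7.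

The right side is two molecules. One is methanesulfenic acid, `C[S:7][OH:6]`, in which O6 is a hydroxyl oxygen that carries the former H1 and is singly bonded to S7. The other is `Fc1c(F)c(F)c([C:5]2=[CH:1]CC2)c(F)c1F`, a cyclobutene with its double bond between C1 and C5. In this ring, C5 bears the pentafluorophenyl group and C1 bears one hydrogen. S7 is not a stereocentre on this side of the drawing.

The geometries, the harmonic frequencies and the energies all come from one level, B3LYP-D3(BJ)/def2-SVP in the gas phase; both reaction energies are taken between the separate, relaxed molecules of the two sides, the reactant side's energy being taken off the product side's; the class is one in which one molecule becomes two. The electronic reaction energy of this step, 13.7 kcal/mol, becomes 10.9 kcal/mol with zero-point energy: the correction amounts to -2.8 kcal/mol. Every vibration keeps some energy even at absolute zero, its zero-point energy; where one molecule splits, some of its vibrations turn into translation and rotation of the two parts, which takes from the product side's zero-point energy. Taking every class together, over 8,144 computed steps in which one molecule becomes two, none larger than 24 non-hydrogen atoms, the median correction is -3.8 kcal/mol, four in five from -5.0 kcal/mol to -2.4 kcal/mol; a step of an unknown class can go by this: take 3.8 kcal/mol off its electronic reaction energy, give or take 1.4 kcal/mol. Within the class, over 93 counted steps, the correction has its median at -2.9 kcal/mol; -3.2 kcal/mol to -2.5 kcal/mol holds four of five; this step's own correction lies inside that range. To estimate the reaction energy with zero-point energy of a further step of this class, take 2.9 kcal/mol off its electronic reaction energy and allow 0.4 kcal/mol, as far as that range reaches from the median; a margin here is on the correction alone, not on the reaction energy's own accuracy. For this step the count of molecules alone leads to 9.9 kcal/mol, the calculation to 10.9 kcal/mol: a gap of 1.0 kcal/mol, inside the count's margin of 1.4 kcal/mol. With the class known, 13.7 kcal/mol less 2.9 kcal/mol comes to 10.8 kcal/mol, which leaves 0.1 kcal/mol to the computed 10.9 kcal/mol, inside the class's margin of 0.4 kcal/mol; on this step the class's rule is the closer of the two.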